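Study notes on this step, starting from the groups at the reacting atoms. On one side stands `CC(C)[N:9]=[C:4]=O`, isopropyl isocyanate: an isopropyl group sits on N9, and C4 bears only N9 and one oxygen, with a double bond to each. On the other side stands `C[CH:3]=O`, acetaldehyde: C3 is the aldehyde carbon and bears a methyl group, a double-bonded oxygen and H3. The whole step as drawn is `CC(C)[N:9]=[C:4]=O.C[CH:3]=O>>CC(C)[NH:9][C:4](=O)[C:3](C)=O`. In this step, as in every member of its class, a carbon-carbon bond forms, a hydrogen-nitrogen bond forms, a carbon-hydrogen bond breaks and a carbon-nitrogen double bond becomes a single bond; the members are steps that start from two molecules, all from a public data set and recomputed here. For the class it counts which bonds change and which of them share an atom, nothing else in the molecules; no member has more than 10 non-hydrogen atoms. Now the atoms, one bond at a time. C4-C3 forms and links the central carbon of the isocyanate to the aldehyde carbon. H3 is the one hydrogen among the reacting atoms: C3-H3 breaks and N9-H3 forms. N9 is one bond away from C4 in the isocyanate, and N9-C4 drops to a single bond. At the saddle point C3, C4, N9 and H3 form a ring of four atoms. The product is `CC(C)[NH:9][C:4](=O)[C:3](C)=O`. What is new in it is an amide nitrogen, N9, bearing H3, and an amide carbon, C4, bearing C3. C3 is now a ketone carbon, with the methyl group and its oxygen as its other substituents, and the ketone and the amide carbonyl stand on neighbouring carbons. B3LYP-D3(BJ)/def2-SVP for energies, geometries and harmonic frequencies alike, ideal gases at 298.15 K and 1 atm each; in this class two molecules meet at the saddle point, and barriers count from the separated molecules. A free energy of activation holds more than the electronic barrier: the changes in zero-point energy and thermal enthalpy, and the entropy change times minus the temperature. In electronic energy the barrier is 64.9 kcal/mol, in free energy 73.7 kcal/mol: this step's correction comes to +8.8 kcal/mol. At the saddle point the two partners travel and tumble as one body; the free motion that is lost shows in the entropy term, +11.5 kcal/mol by itself. 75 steps counted for the class: a median correction of +9.0 kcal/mol, four in five between +7.4 kcal/mol and +11.2 kcal/mol; this step's correction lies inside that range. To estimate a further step of this class, add 9.0 kcal/mol to its electronic barrier and expect to be within 2.2 kcal/mol, as for at least four in five counted steps. Tried on this step: 64.9 kcal/mol and 9.0 kcal/mol add up to 73.9 kcal/mol; the calculation gives 73.7 kcal/mol: 0.2 kcal/mol off, inside the margin.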